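In `c1ccc(/[N:3]=[CH:6]/[O:9][c:5]2ccccc2)cc1>>c1ccc([N:3]([CH:6]=[O:9])[c:5]2ccccc2)cc1`, which bonds have to be made and broken, and what is each side as drawn? As drawn, from left to right, this step is a Chapman rearrangement. C5-N3 has to be made and C5-O9 has to be broken. The molecule on the left is a phenyl imidate, an open-chain compound with two phenyl rings: one stands on the nitrogen N3, and the other is bonded through its ring carbon C5 to the oxygen O9. The molecule on the right is diphenylformamide, an amide in which N3 bears both phenyl rings and C6 is the formyl carbon. The two sides are isomers, the same atoms in a different connection, and no atom bears a formal charge on either side. The ring carbon C5 is the atom that changes partners: it gives up O9 and takes up N3, and these two atoms stand on either side of C6. The new bond joins C5 to a nitrogen that already carries a phenyl ring, and N3 ends with three single bonds, to C5, to C6 and to the ring carbon of that phenyl group. O9-C6 rises to a double bond, and O9 ends as the carbonyl oxygen of the amide. C6-N3 drops to a single bond. A single level serves throughout, B3LYP-D3(BJ)/def2-SVP in the gas phase, for geometries and harmonic frequencies too; in this class one molecule becomes another; both reaction energies are taken between the reactant and the product, each at its lowest located minimum, the reactant side's energy being taken off the product side's; free energies are for ideal gases at 298.15 K, each species at 1 atm. This step's reaction energy is -17.7 kcal/mol in electronic energy and -16.9 kcal/mol in free energy: a correction of +0.8 kcal/mol. The entropy term alone comes to +0.6 kcal/mol: as many molecules leave as entered, and what changes is mostly vibration; zero-point energy and thermal enthalpy make up the other +0.2 kcal/mol of the correction. Over 14,077 computed steps of every class in which one molecule becomes another (up to 26 non-hydrogen atoms), the median correction is 0.0 kcal/mol, four in five from -1.7 kcal/mol to +2.8 kcal/mol; so a step of no known class is estimated by its electronic reaction energy unchanged, with 2.8 kcal/mol as the margin. In this class by itself 151 steps are counted: a median correction of +1.0 kcal/mol, with four in five from +0.4 kcal/mol to +1.9 kcal/mol; this step lies inside that range. The class's rule gives a further step's reaction energy in free energy as its electronic reaction energy plus 1.0 kcal/mol, give or take 0.9 kcal/mol, as far as that range reaches from the median; it is the correction's spread that the margin measures: how accurate the reaction energy is at this level is another matter. This step by the coarser rule: -17.7 kcal/mol unchanged, against -16.9 kcal/mol from the calculation, a gap of 0.8 kcal/mol, inside that rule's margin of 2.8 kcal/mol. Worked with the class's median, -17.7 kcal/mol plus 1.0 kcal/mol comes to -16.7 kcal/mol, 0.2 kcal/mol from the computed -16.9 kcal/mol, inside the class's margin of 0.9 kcal/mol; on this step the class's rule is the closer of the two.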